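The question: for the step `C1CC[S:9]C1.C1C[CH:2]([F:6])C1>>C1CC[S+:9]([CH:2]2CCC2)C1.[F-:6]`, how high is the barrier and what does the transition state look like? The forecaster could see the structures, the bonds that change, the level and the medium; it could see no number of the calculation. As drawn, from left to right, this step is a bimolecular alkylation of a sulfide by an alkyl halide to a sulfonium salt. Partner A is `C1CC[S:9]C1`, which bears S9, and partner B is `[F:6][CH:2]1CCC1`, which bears C2 and F6. Partner A is a five-membered ring of four carbons and one sulfur. Partner B is a four-membered carbon ring with one fluorine on it. S9-C2 forms and C2-F6 breaks. Both partners are neutral as drawn, and the products are a sulfonium cation and the fluoride anion.

From the structures one would expect this change from neutral partners to an ion pair to be strongly uphill in electronic energy. The forecaster reasoned that the transition state would inherit much of that climb. The forecaster argued that fluoride would leave poorly from a short, strong carbon-fluorine bond. It judged that a secondary carbon would be harder to reach than a primary one. It reasoned that flattening C2 inside the four-membered ring would add a further cost. It assumed that the sulfur would be a respectable nucleophile. It thought that a neutral sulfur would bring no charge to help the forming bond early. The forecaster concluded that these costs would stack up in the barrier. The forecaster also concluded that an uphill step with a poor leaving group should have a late transition state. It expected C2-F6 to be stretched far beyond its normal length. It expected S9-C2 to be fairly short already and still longer than in the product.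

The answer takes the energies first, then the lengths, then the charges and bond orders. The level is B3LYP-D3(BJ)/ma-def2-SVP (with p functions on hydrogen) in a conductor-like polarizable continuum model of acetonitrile and the energies are given in electronic energy, unless something else is named; a barrier is counted from the complex of the two partners; the geometries were optimised in that medium too. For the step as a whole, the calculation assigns a reaction energy of 11.7 kcal/mol in electronic energy between the minima at the two ends of the path at B3LYP-D3(BJ)/ma-def2-SVP (with p functions on hydrogen) in a conductor-like polarizable continuum model of acetonitrile.

Which partner pays for reaching the transition state? In the computed breakdown, the 0.2 kcal/mol of electronic energy to distort partner A, the 44.3 kcal/mol of electronic energy to distort partner B and the electronic interaction energy of -14.5 kcal/mol between them add up to the barrier of 30.0 kcal/mol in electronic energy above the separated molecules at B3LYP-D3(BJ)/ma-def2-SVP (with p functions on hydrogen) in a conductor-like polarizable continuum model of acetonitrile. The height asked for in the question is a barrier of 34.2 kcal/mol in electronic energy above the complex of the two partners at B3LYP-D3(BJ)/ma-def2-SVP (with p functions on hydrogen) in a conductor-like polarizable continuum model of acetonitrile, and the blind forecast of 38.0 kcal/mol for the barrier in electronic energy above the complex of the two partners at B3LYP-D3(BJ)/ma-def2-SVP (with p functions on hydrogen) in a conductor-like polarizable continuum model of acetonitrile came out 3.8 kcal/mol too high. One caution: in a basis of this size each partner borrows the other's basis functions once the two are close, which lowers the complex and the transition state by a few kcal/mol against the separated molecules (basis-set superposition).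

Now the structure at the top of that climb. The optimised saddle point has a single imaginary frequency of 461i cm-1. In the motion across it, of the stretching of the two forming and breaking bonds in the imaginary mode, C2-F6 makes up 56%.

What are the lengths of the two bonds there? The bond that breaks starts at a C2-F6 distance of 1.41 Å at the reactant end of the path, and the saddle point has a C2-F6 distance of 2.11 Å at the transition state. The forecast of 1.90 Å for C2-F6 came out 0.21 Å too short. The bond that forms shows an S9-C2 distance of 2.43 Å, set against an S9-C2 distance of 1.83 Å at the product end of the path. The blind forecast of 2.35 Å for S9-C2 at the transition state came out 0.08 Å too short, which counts as a hit.

Where does the charge go? By bond order is meant the Wiberg bond order in the IAO basis, by charge the IAO charge. The fluorine carries -0.37 e on F6 at the reactant end of the path and -0.79 e on F6 at the transition state. The sulfur carries -0.03 e on S9 at the reactant end of the path and 0.23 e on S9 at the transition state. Counted by partner, partner A has given up 0.35 e of charge at the transition state, and partner B has taken up 0.35 e of charge at the transition state.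

How far have the two bonds come by the saddle point? The structure there has an S9-C2 bond order of 0.43 at the transition state and a C2-F6 bond order of 0.26. In terms of progress, S9-C2 has covered 46% of the way to its product bond order, and C2-F6 has covered 72% of the way to its product bond order. C2-F6 is further along than S9-C2 at the transition state. The two forming and breaking bonds have made 59% of their change in bond order on average at the transition state. Along the path the bonds change in one stage. The blind forecast that the transition state would be late does not hold: this is a central transition state. With the geometries unchanged, a better level, ωB97M-V/def2-TZVP, gives this step a barrier of 41.8 kcal/mol above the complex of the two partners. ωB97M-V/def2-TZVP also gives this step a reaction energy of +17.9 kcal/mol, though it may overshoot there.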